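The ring of atoms in which the bonds change comes first, and the reaction has to be in view to find it: `CC(=O)[CH:1]=[N+:2]=[N-:6].C[C:9]#[C:5]c1ccoc1>>CC(=O)[C@@H:1]1[N:2]=[N:6][C:9](C)=[C:5]1c1ccoc1`. At the saddle point the reacting atoms form a ring of five: C1, N2, N6, C9 and C5. What do the drawn structures demand of those atoms? C1 carries a carbonyl group and one hydrogen, C9 carries a methyl group, and C5 carries the furan ring. C1-C5 and N6-C9 are the two new bonds. C1-N2 drops to a single bond, and the triple bond C5-C9 ends as a double bond in the product. As drawn, from left to right, this step is a 1,3-dipolar cycloaddition of a diazo compound to an alkyne.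

What has to be known before any barrier can be quoted? The level behind it. The saddle point and the minima on both sides were optimised at B3LYP-D3(BJ)/def2-SVP, and every other level in this account is a single point on those geometries. For the energies, the level is B3LYP-D3(BJ)/def2-SVP in the gas phase, the energies are given in electronic energy and a barrier is counted from the separated molecules, unless something else is named. Three things are open. What is the barrier, what is the reaction energy, and how far does the barrier shift from level to level?

Begin with the level of the geometries. The climb comes out as a 17.2 kcal/mol barrier at B3LYP-D3(BJ)/def2-SVP in the gas phase, in electronic energy, above the separated molecules. Between the two sides the calculation has a reaction energy of -48.3 kcal/mol at B3LYP-D3(BJ)/def2-SVP in the gas phase, in electronic energy, between the separate, relaxed molecules of the two sides.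

Can that barrier be quoted without its level? Each further level has to be checked on its own. The next level has the climb at a 26.4 kcal/mol barrier at B3LYP/def2-SVP//B3LYP-D3(BJ)/def2-SVP in the gas phase, in electronic energy, above the separated molecules. The two sides are separated by a reaction energy of -38.9 kcal/mol at B3LYP/def2-SVP//B3LYP-D3(BJ)/def2-SVP in the gas phase, in electronic energy, between the separate, relaxed molecules of the two sides. Set against B3LYP-D3(BJ)/def2-SVP, B3LYP/def2-SVP//B3LYP-D3(BJ)/def2-SVP raises the barrier, counted from the separated molecules, by 9.2 kcal/mol; both barriers are in electronic energy in the gas phase.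

What of a different functional with a different basis set, as in ωB97X-D/6-311+G(d,p)? Its single points yield a 22.0 kcal/mol barrier at ωB97X-D/6-311+G(d,p)//B3LYP-D3(BJ)/def2-SVP in the gas phase, in electronic energy, above the separated molecules. For the whole step they yield a reaction energy of -50.8 kcal/mol at ωB97X-D/6-311+G(d,p)//B3LYP-D3(BJ)/def2-SVP in the gas phase, in electronic energy, between the separate, relaxed molecules of the two sides. Set against B3LYP-D3(BJ)/def2-SVP, ωB97X-D/6-311+G(d,p)//B3LYP-D3(BJ)/def2-SVP raises the barrier, counted from the separated molecules, by 4.8 kcal/mol; both barriers are in electronic energy in the gas phase.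

And with the basis set exchanged, what does ωB97X-D/def2-TZVP report? The saddle point now stands at a 24.3 kcal/mol barrier at ωB97X-D/def2-TZVP//B3LYP-D3(BJ)/def2-SVP in the gas phase, in electronic energy, above the separated molecules. The step as a whole carries a reaction energy of -48.2 kcal/mol at ωB97X-D/def2-TZVP//B3LYP-D3(BJ)/def2-SVP in the gas phase, in electronic energy, between the separate, relaxed molecules of the two sides. Set against B3LYP-D3(BJ)/def2-SVP, ωB97X-D/def2-TZVP//B3LYP-D3(BJ)/def2-SVP raises the barrier, counted from the separated molecules, by 7.1 kcal/mol; both barriers are in electronic energy in the gas phase.

One level remains to be asked. The saddle point there lies at a 21.4 kcal/mol barrier at ωB97M-V/def2-TZVP//B3LYP-D3(BJ)/def2-SVP in the gas phase, in electronic energy, above the separated molecules. For the two sides the calculation arrives at a reaction energy of -50.2 kcal/mol at ωB97M-V/def2-TZVP//B3LYP-D3(BJ)/def2-SVP in the gas phase, in electronic energy, between the separate, relaxed molecules of the two sides. Set against B3LYP-D3(BJ)/def2-SVP, ωB97M-V/def2-TZVP//B3LYP-D3(BJ)/def2-SVP raises the barrier, counted from the separated molecules, by 4.2 kcal/mol; both barriers are in electronic energy in the gas phase.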